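What has to be made and broken in `O=[C:7]1[O:6][CH2:1][CH:8]1O>>O[CH:8]=[CH2:1].O=[C:7]=[O:6]`, and how far does the barrier of such a step depend on the way it is calculated?

C8-C7 and C1-O6 are the two bonds that have to break, and C8-C1 and C7-O6 each rise to a double bond. In this step, as in every member of its class, a carbon-carbon bond breaks, a carbon-oxygen bond breaks, a carbon-carbon single bond becomes a double bond and a carbon-oxygen single bond becomes a double bond; the members are steps that start from one molecule, all from two public data sets and recomputed here. The class takes in which changing bonds share an atom and leaves out all else in a structure; in size the members go up to 9 non-hydrogen atoms.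

Your starting molecule is a lactone with a ring of four atoms, drawn as C7, O6, C1 and C8 in turn. C7 is the carbonyl carbon of the ring: it bears a doubly bonded oxygen outside the ring and is joined to O6 and C8. O6 is the ring oxygen of the ester group, between C7 and C1. C1 is a methylene carbon bearing two hydrogens. C8 bears a hydroxyl group and one hydrogen. The atoms C8, C7, O6 and C1 all take part, and at the saddle point they make up a ring of four atoms. Two molecules come out. One is an enol, with a new double bond between C8 and C1, the hydroxyl group on C8 and a methylene end at C1. The other is carbon dioxide, in which C7 bears two doubly bonded oxygens, O6 among them.

Counted from the minimum at the reactant end of the path: electronic energies, gas phase, geometries from B3LYP-D3(BJ)/def2-SVP throughout. This step's barrier reads 39.0 kcal/mol at B3LYP/def2-SVP and 38.4 kcal/mol at B3LYP-D3(BJ)/def2-SVP, a move by -0.6 kcal/mol. The 99 steps of its class computed alike show -0.5 kcal/mol in the median for that change, eight of ten between -0.8 kcal/mol and -0.2 kcal/mol: this step lies inside that span. What carries over to a next step computed alike is the barrier at B3LYP/def2-SVP plus the class's median, with an allowance of 0.3 kcal/mol, as an estimate of the barrier at B3LYP-D3(BJ)/def2-SVP: of the steps counted, eight of ten or more bear that out. With nothing added this step's barriers at B3LYP/def2-SVP and at B3LYP-D3(BJ)/def2-SVP lie 0.6 kcal/mol apart; adding the median gives 38.5 kcal/mol and leaves 0.1 kcal/mol: within the allowance. This step is itself among the 99 steps counted.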